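In `C1CCC[C:7](=[O+:8][O-:9])CC1.C[OH:2]>>C[O:2][C:7]1([O:8][OH:9])CCCCCC1`, the bonds to be made are C7-O2 and O9-H2, and the bond to be broken is O2-H2. The step drawn here, read from left to right, is an addition of the O-H bond of a single water or alcohol molecule across a carbonyl oxide, computed in the gas phase. Two molecules stand on the reactant side. The carbonyl oxide, `[O-:9][O+:8]=[C:7]1CCCCCC1`, is built on a seven-membered carbocycle. Its reacting carbon, C7, is a ring atom with three bonding partners and no hydrogen, and it is joined by a double bond to O8. O8 carries the formal positive charge and O9, the terminal oxygen, carries the formal negative charge. These two charges stand on neighbouring atoms, and the molecule as a whole is neutral. O9 has a single bonding partner on this side. The other molecule, `C[OH:2]`, is methanol, in which O2 bears a methyl group and H2. On the product side stands one molecule, `C[O:2][C:7]1([O:8][OH:9])CCCCCC1`, with no formal charge on any atom. C7-O8 drops to a single bond, and C7 has four bonding partners, two of them oxygens. O2 now belongs to a methoxy group and has no hydrogen. O8, O9 and H2 make up a hydroperoxy group, in which O9 has two bonding partners. A reaction energy here is the product side's energy less the reactant side's, taken between the separate, relaxed molecules of the two sides; the class is one in which two molecules become one; energies, geometries and harmonic frequencies alike come from B3LYP-D3(BJ)/def2-SVP, gas phase. A correction of +3.6 kcal/mol leads from this step's reaction energy of -41.0 kcal/mol in electronic energy to -37.4 kcal/mol with zero-point energy. The correction is a change in zero-point energy, the energy that every vibration keeps even at absolute zero: where two molecules join, part of their translation and rotation turns into new vibrations, which add to the product side's zero-point energy. Class aside, over 22,029 computed steps in which two molecules become one, none larger than 28 non-hydrogen atoms, the median of the corrections is +4.5 kcal/mol and four in five fall between +3.4 kcal/mol and +5.6 kcal/mol; where no class is known, add 4.5 kcal/mol to the electronic reaction energy and keep a margin of 1.1 kcal/mol. That count is mostly of cycloadditions, though, and a whole class of any kind can lie outside its margin. In this one class 95 steps are counted: median correction +3.7 kcal/mol, four fifths of them between +2.9 kcal/mol and +4.9 kcal/mol; this step's own correction lies inside that range. The reaction energy with zero-point energy of a further step of this class is estimated by its electronic reaction energy plus 3.7 kcal/mol, the margin being 1.2 kcal/mol (how far that range reaches from its median); the margins told here describe the correction's spread, not the reaction energy's accuracy. Worked on this step, the rule by the count of molecules gives -36.5 kcal/mol; computed: -37.4 kcal/mol; 0.9 kcal/mol apart, inside the count's margin of 1.1 kcal/mol. The class's rule on this step: -41.0 kcal/mol plus 3.7 kcal/mol gives -37.3 kcal/mol, 0.1 kcal/mol from the computed -37.4 kcal/mol, inside the class's margin of 1.2 kcal/mol; here the class's rule comes nearer.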